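How much of the new ring bond exists at the top of the climb in this step? The step as drawn is `C/[N:5]=[C:3](\C1CC1)[N-:1][N+:7]#[C:4]c1ccc(Cl)cc1>>C[n:5]1[c:3](C2CC2)[n:1][n:7][c:4]1-c1ccc(Cl)cc1`.

The step drawn here, read from left to right, is a ring closure of an N-imidoyl nitrile imine to a 4H-1,2,4-triazole.

Start with the atoms. N5 and C4 stand at the two ends of the open chain N5, C3, N1, N7, C4, so joining them closes the ring. The product has a five-membered ring with three nitrogens and two carbons. One bond is new, C4-N5, and no bond breaks outright. N5 carries the methyl group, C3 the cyclopropyl group and C4 the chlorophenyl group, and all three stay where they are.

The rest of the chain has to reorganise. Drawn with localised bonds, C3-N5 drops to a single bond and N1-C3 rises to a double bond. C4-N7 is drawn triple on the left and ends as a ring bond.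

So there are plain questions to ask of the saddle point. How wide is the gap between C4 and N5? Has the rest of the chain started to shift? Which end gives up electrons? How high is the climb, and where does the step end?

The optimised saddle point has C4-N5 at 2.50 Å at the transition state, and the finished ring has C4-N5 at 1.38 Å at the product end of the path. It comes with a single imaginary frequency of 171i cm-1. By bond order is meant the Wiberg bond order in the IAO basis, by charge the IAO charge, at B3LYP-D3(BJ)/def2-SVP. The new bond shows a bond order of 0.17 for C4-N5 at the transition state, and C4-N5 has covered 11% of the way to its product bond order. Around the chain the calculation has a bond order of 1.12 for N1-C3 and a bond order of 1.71 for C3-N5. The old triple bond stands at a bond order of 2.19 for C4-N7. The transition state is early.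

Now the electrons. The carbon end has a charge of 0.08 e on C4 at the reactant end of the path and a charge of 0.14 e on C4 at the transition state. The nitrogen end has a charge of -0.37 e on N5 at the reactant end of the path and a charge of -0.35 e on N5 at the transition state.

On to the energy: here the level is ωB97M-V/def2-TZVP//B3LYP-D3(BJ)/def2-SVP in the gas phase, energies are told in electronic energy and a barrier is measured from the reactant at its lowest located minimum, save where something else is named. The climb comes out as a 3.7 kcal/mol barrier at ωB97M-V/def2-TZVP//B3LYP-D3(BJ)/def2-SVP in the gas phase, in electronic energy, above the reactant at its lowest located minimum. Does the choice of medium change that picture? At B3LYP-D3(BJ)/def2-SVP, in electronic energy, the SMD (solvation model based on density) continuum model of acetonitrile in place of the gas phase moves the barrier, counted from the reactant at its lowest located minimum, by 0.9 kcal/mol: the two values count as about the same. The step ends with a reaction energy of -63.3 kcal/mol at ωB97M-V/def2-TZVP//B3LYP-D3(BJ)/def2-SVP in the gas phase, in electronic energy, between the reactant and the product, each at its lowest located minimum.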